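Let us put the drawing on the board, `C1CC12[CH:9]=[CH:6][CH:8]=[CH:2]2.FC(F)[CH:4]=[O:7]>>FC(F)[C@H:4]1[C@H:9]2C3(CC3)[C@H:2]([CH:8]=[CH:6]2)[O:7]1`, and go through the bonds that have to change. Two new single bonds have to be made: C9-C4 forms, and C2-O7 forms. Nothing is cut outright. C4-O7 drops to a single bond, C9-C6 drops to a single bond, C8-C2 drops to a single bond, and C6-C8 rises to a double bond.

Now the partners. The diene is `[CH:6]1=[CH:9]C2([CH:2]=[CH:8]1)CC2`: a five-membered carbon ring that holds C9, C6, C8 and C2, and whose fifth ring carbon, joined to both C9 and C2, also belongs to a three-membered ring. The dienophile is `[O:7]=[CH:4]C(F)F`: the carbonyl pair C4 and O7, with a difluoromethyl group on C4. C9 and C2 are the two ends of the diene, and each of them takes one end of the carbonyl. Let us walk round the new ring: C9, C4, O7, C2, C8, C6. The reacting atoms form a ring of six atoms. The diene's fifth ring carbon stays behind as a bridge between C9 and C2.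

Here is the fork. The same two bonds form on both paths, and the paths go by two names, exo and endo, with the difluoromethyl group as the reference group. The exo path ends at `FC(F)[C@@H:4]1[O:7][C@H:2]2[CH:8]=[CH:6][C@@H:9]1C21CC1`, the endo path at `FC(F)[C@H:4]1[O:7][C@H:2]2[CH:8]=[CH:6][C@@H:9]1C21CC1`, and the two drawings differ in the configuration at C4. We have three questions. How high is each barrier, and which path has the smaller one? At each transition state, how far has each new bond come? And do the two products differ in energy?

Take the transition states. We are going to talk about the progress of bonds, and by bond order is meant the Wiberg bond order in the IAO basis, at B3LYP-D3(BJ)/def2-SVP. Where along the road do the two saddle points stand? The transition state is central in both paths. Which of the two new bonds has come further on the exo path? At the exo transition state, C9-C4 is further along than C2-O7. And on the endo path? At the endo transition state, C9-C4 is further along than C2-O7.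

Now we need energies, and we fix the convention for all of them: the setting, unless another is named: electronic energy, ωB97M-V/def2-TZVP//B3LYP-D3(BJ)/def2-SVP, the gas phase, with a barrier measured from the separated molecules. With the two saddle points side by side on the board, going from the exo path to the endo path lowers the barrier in electronic energy above the separated molecules at ωB97M-V/def2-TZVP//B3LYP-D3(BJ)/def2-SVP in the gas phase by 2.6 kcal/mol, from 17.1 kcal/mol to 14.5 kcal/mol. Back at the fork, the endo path is favoured over the exo path, of the paths computed.

What tells the two transition states apart? We go through their geometry bond by bond, and the two paths are about the same in the C9-C4 distance, the C2-O7 distance, the share of its change in bond order that C9-C4 has made and the share of its change in bond order that C2-O7 has made, all at the transition state. Now the two products that we drew at the ends of the paths: the reaction energy in electronic energy between the separate, relaxed molecules of the two sides at ωB97M-V/def2-TZVP//B3LYP-D3(BJ)/def2-SVP in the gas phase on the exo path, -14.7 kcal/mol, and that on the endo path, -15.0 kcal/mol, are about the same. One comparison remains for the board: the barrier in electronic energy above the separated molecules at B3LYP-D3(BJ)/def2-SVP in the gas phase on the endo path, 10.7 kcal/mol, is lower than that on the exo path, 12.6 kcal/mol.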